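Consider the rearrangement `C[C@@:8](O)([NH2:2])[CH:5](N)[NH2:9]>>C[C@:8](O)([NH2:9])[CH:5](N)[NH2:2]`, in which two amino groups on neighbouring carbons trade places. The level is B3LYP-D3(BJ)/def2-SVP in the gas phase and the energies are given in electronic energy, unless something else is named; a barrier is counted from the minimum at the reactant end of the path. How high is the barrier, and where on the path does the transition state lie?

Which bonds change? In the reactant, C8 carries a methyl group, a hydroxyl group and the amino nitrogen N2, while its neighbour C5 carries two amino groups, one of them N9. In the product N9 sits on C8 and N2 sits on C5. C8-N2 breaks and C5-N9 breaks; C8-N9 forms and C5-N2 forms. The product as drawn is the mirror image of the reactant at C8.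

What shape does the saddle point take? The reacting atoms C8, N2, C5 and N9 form a ring of four atoms, each nitrogen bridging the two carbons. The optimised structure has C8-N9 at 2.34 Å and C5-N2 at 1.99 Å and C8-N2 at 2.34 Å and C5-N9 at 1.99 Å at the transition state.

Does the exchange pause at an intermediate? In the calculation, the path runs in one stage.

How far have the bonds come at the top? The charges are IAO charges and the bond orders are of Wiberg's kind, in the IAO basis. On that scale, the four forming and breaking bonds have made 50% of their change in bond order on average at the transition state. As for its place on the path, the transition state is central.

What do the two ends differ by in energy? The computed path shows a reaction energy of 0.0 kcal/mol in electronic energy between the minima at the two ends of the path at B3LYP-D3(BJ)/def2-SVP in the gas phase.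

How high is the climb? The calculation gives a barrier in electronic energy above the minimum at the reactant end of the path at B3LYP-D3(BJ)/def2-SVP in the gas phase that comes to 98.4 kcal/mol.

The answer: a barrier of 98.4 kcal/mol in electronic energy above the minimum at the reactant end of the path at B3LYP-D3(BJ)/def2-SVP in the gas phase; a central transition state.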